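In `COc1ccc([C:6]2=[CH:10][C:4](=[O:7])[C:9](=[O:3])[O:2]2)cc1>>COc1ccc([C:6]([CH:10]=[C:4]=[O:7])=[O:2])cc1.[C-:9]#[O+:3]`, a methoxyphenyl group, its methoxy group para to the attachment point, sits on C6, one hydrogen sits on C10, and C4 and C9 each carry a carbonyl oxygen, O7 and O3. As drawn, from left to right, this step is a loss of carbon monoxide from a furan-2,3-dione to an alpha-oxoketene. The reactant `COc1ccc([C:6]2=[CH:10][C:4](=[O:7])[C:9](=[O:3])[O:2]2)cc1` contains a five-membered ring in which O2 links C6 to C9 and a carbon-carbon double bond joins C6 to C10. C9, bonded to O2 and doubly bonded to O3, is the carbonyl carbon of a cyclic ester, and C4 is a ketone carbon between C10 and C9. Two bonds break, O2-C9 and C9-C4, both of them ring bonds, and C9 is the atom they share. C9 departs with O3 as carbon monoxide, `[C-:9]#[O+:3]`, drawn with a triple bond between the two atoms, a formal negative charge on C9 and a formal positive charge on O3. O2 has C6 as its one remaining partner, and O2-C6 rises to a double bond, which makes C6 a ketone carbon. C10-C6 drops to a single bond, and C4-C10 rises to a double bond. C4 now has only C10 and O7 as neighbours and is the ketene carbon of the open-chain product `COc1ccc([C:6](=[O:2])[CH:10]=[C:4]=[O:7])cc1`, in which C10 stands between this ketene carbon and the ketone carbon C6.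

The barriers told here are electronic energies, all at B3LYP-D3(BJ)/def2-SVP; a solvent model enters by single points alone, on the geometries optimised in the gas phase; each barrier stands above the reactant at its lowest located minimum. This step has a barrier of 32.9 kcal/mol in a conductor-like polarizable continuum model of acetonitrile and one of 34.0 kcal/mol in the SMD (solvation model based on density) continuum model of acetonitrile, a shift of +1.1 kcal/mol with the change of model. With 368 steps of this class counted, the shift of the barrier has +1.2 kcal/mol as its median and +0.9 kcal/mol to +1.5 kcal/mol as the span of eight in ten; this step, itself counted, lies within that span. Turning to a further step of this class, add 1.2 kcal/mol to its barrier in the conductor-like model of acetonitrile to estimate the one in the SMD model of acetonitrile, in most cases within 0.3 kcal/mol, the span's greatest distance from the median; such a margin leaves each model's own error aside. With this step's own numbers the rule reads 32.9 kcal/mol plus 1.2 kcal/mol, or 34.1 kcal/mol; in the SMD model of acetonitrile the calculation finds 34.0 kcal/mol, a distance of 0.1 kcal/mol, inside the margin; had nothing been added, 1.1 kcal/mol would lie between the two.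

How often such an estimate holds was counted on some computed cases of the class; for further cases it may hold less often.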